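How much of the new carbon-carbon bond already stands when this cation reaches its transition state?

The step as drawn: `CC/[CH:9]=[CH:3]/C(=[OH+])[C:2](Cl)=[CH2:4]>>CC[C@H:9]1[CH2:4][C+:2](Cl)C(O)=[CH:3]1`

As drawn, from left to right, this step is a Nazarov cyclisation.

What has to change? The reactant carries an ethyl group on C9, and C9 is doubly bonded to C3. C3 is joined to a carbon that is doubly bonded to an oxygen, and this oxygen bears a hydrogen and the formal positive charge. That same carbon is also bonded to C2, which holds a chlorine atom and is doubly bonded to the methylene end, C4. C4 and C9 are the outer atoms of this stretch of five carbons, and C4-C9 is the bond that forms. The product holds a five-membered ring.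

What becomes of the double bonds? As drawn, C4-C2 drops to a single bond, and C3-C9 drops to a single bond. C3 is now doubly bonded to the carbon that bears a hydroxyl group. The formal positive charge has moved from the oxygen to C2, the atom with the chlorine.

How long is the forming bond at the saddle point? The optimised structure has C4-C9 at 2.17 Å at the transition state, set against C4-C9 at 1.54 Å at the product end of the path.

How far has each bond come at that point? The charges are IAO charges and the bond orders are of Wiberg's kind, in the IAO basis, at B3LYP-D3(BJ)/def2-SVP. The structure has C4-C9 with a bond order of 0.39 at the transition state. The two drawn double bonds stand as C4-C2 with a bond order of 1.44 and C3-C9 with a bond order of 1.33. C4-C9 has covered 38% of the way to its product bond order.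

Where, then, does this structure lie between reactant and product? This is an early transition state. The path has a single stage.

Does the approach of the two outer atoms pile charge onto either of them? The calculation places -0.20 e on C4 at the reactant end of the path and 0.04 e on C9. Then come -0.22 e on C4 at the transition state and 0.01 e on C9.

How high is the climb to the saddle point? Barriers are counted from the minimum at the reactant end of the path; unless something else is named they are given in free energy (harmonic, 1 M), in the gas phase, at ωB97M-V/def2-TZVP//B3LYP-D3(BJ)/def2-SVP. For this step the calculation gives a barrier of 15.2 kcal/mol in free energy (harmonic, 1 M) above the minimum at the reactant end of the path at ωB97M-V/def2-TZVP//B3LYP-D3(BJ)/def2-SVP in the gas phase.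

Where does the step end, once the ring has closed? It ends with a reaction energy in free energy (harmonic, 1 M) between the minima at the two ends of the path at ωB97M-V/def2-TZVP//B3LYP-D3(BJ)/def2-SVP in the gas phase that comes to -8.1 kcal/mol.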